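`O=[C:7]=[CH:1]Br.CC(C)OC[CH:8]=[O:5]`

Bonds to make: C1-C8 forms and C7-O5 forms, while C1-C7 drops to a single bond and C8-O5 drops to a single bond. Two molecules go in and one comes out: `O=[C:7]=[CH:1]Br.CC(C)OC[CH:8]=[O:5]>>CC(C)OC[C@@H:8]1[C@H:1](Br)[C:7](=O)[O:5]1`.

One reactant is bromoketene, `O=[C:7]=[CH:1]Br`. C7 is its central carbon, double-bonded to the ketene oxygen on one side and to C1 on the other. C1 is the end carbon and carries one bromine and one hydrogen.

The other reactant is isopropoxyacetaldehyde, `CC(C)OC[CH:8]=[O:5]`. C8 is its formyl carbon, double-bonded to O5 and carrying one hydrogen. Beside C8 stands a methylene carbon, and that methylene carbon bears the isopropoxy group through an ether oxygen. The reacting atoms of the aldehyde are thus C8 and O5, and the ether oxygen sits two bonds away from C8.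

The product is a four-membered cyclic ester. With its labels it reads `CC(C)OC[C@@H:8]1[C@H:1](Br)[C:7](=O)[O:5]1`. Walking round the ring: C1, C7, O5, C8, and back to C1. C7 is now the carbonyl carbon of the ester, with the old ketene oxygen as its carbonyl oxygen and O5 as the ring oxygen. C1 ends up as the ring carbon between C7 and C8, still holding its bromine and its hydrogen. C8 ends up between C1 and O5, still holding its hydrogen. The methylene carbon with the isopropoxy group is now a side chain on the ring at C8. The bromine and this side chain therefore stand on neighbouring ring carbons. The ether linkage and the isopropyl group are unchanged as drawn. C1 and C8 each carry four different substituents in the product, and both are drawn as stereocentres.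

A card of this reaction's class is counted over 30 reactions that we have computed ourselves, each with a path that joins its two ends; each is, as drawn, a [2+2] cycloaddition of a ketene with a carbonyl compound to a beta-lactone; all of them pair a monosubstituted ketene with an aliphatic aldehyde, vary in the group on the ketene's end carbon and in the group on the methylene carbon beside the formyl group, and have a halogen and a group bound through O, N, S or Se as their varied groups. The level is ωB97M-V/def2-TZVP//B3LYP-D3(BJ)/def2-SVP in the gas phase, the energies are electronic, and a barrier counts from the separated molecules. The card's median barrier is 16.5 kcal/mol, and eight of ten of its barriers lie between 10.9 kcal/mol and 19.7 kcal/mol. Tried on its own members, each left out in turn, the median of the others misses the calculated barrier by 3.2 kcal/mol on the mean; 40% of these estimates lie within two kcal/mol. The card's estimate for this reaction, made without it, comes to 16.2 kcal/mol. Calculated, the barrier is 24.3 kcal/mol. This barrier lies over the upper end of the span in which eight of ten of the card's barriers lie. The estimate is 8.1 kcal/mol too low; this miss is larger than the card's mean error, 3.2 kcal/mol. At the saddle point, for C1-C8 the card's middle eight tenths run from 2.22 Å to 2.50 Å, the card's estimate is 2.35 Å, the calculated length 2.52 Å; for C7-O5 the card's middle eight tenths run from 1.63 Å to 1.90 Å, the card's estimate is 1.79 Å, the calculated length 1.57 Å. Judged by how far the bond changes have come, the transition state is central.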